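I begin with what is drawn: `COc1c(c(cc(OC)c1)OC)C(=O)/[CH:4]=[CH:2]/c1n(C)ccn1.C1[CH:1]=[CH:6][CH:7]=[CH:9]1>>O(c1c(c(cc(OC)c1)OC)C([C@H:4]1[C@@H:9]2[CH:7]=[CH:6][C@H:1]([C@@H:2]1c1n(ccn1)C)C2)=O)C`. I read the left side. In the substrate, C4 and C2 are joined by a double bond. C4 carries the ketone, and the ketone carries a trimethoxyphenyl ring. C2 carries a methylimidazole ring. The second reactant is cyclopentadiene, with double bonds C1-C6 and C7-C9 and a drawn single bond C6-C7. Now the right side. In the product, C2-C1 and C4-C9 are new bonds. C4-C2, C1-C6 and C7-C9 are drawn as single bonds there. C6-C7 is drawn as a double bond there.

Read left to right, the step is a Diels-Alder reaction.

Before any number, I set down what a forecast made of this. The forecaster saw the structures, the changing bonds, the method and what was asked, and no number. The forecaster reasoned that the alkene would need activation from its own substituents. It reasoned that the ketone would be the main acceptor. It thought the twisted trimethoxyphenyl ring would weaken that ketone. The forecaster judged that losing the imidazolyl conjugation would cost some energy. An alkene with a substituent on each carbon should have a raised barrier. The forecaster expected cyclopentadiene to be very reactive. It argued that dispersion attraction between the large ring groups and the diene in the gas phase would lower the apparent barrier. From these points it reasoned toward a single value for the barrier.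

Then the transition state. The forecaster reasoned that C2 would be the electrophilic end as the carbon beta to the ketone. It expected C2-C1 to be the shorter of the two forming bonds. The imidazolyl group and the twisted ketone should keep that difference moderate. The forecaster assigned a distance to each bond on those grounds.

I commit to testing this item by item. I need an energy now.

A neural network potential named OrbMol v2 supplied the geometries and energies. The potential approximates ωB97M-V/def2-TZVPD. Energies and geometries both carry a correction from a small network trained on like steps at the potential's target DFT level.

The zero is the separate molecules, with gas-phase electronic energy.

I ask how high the step stands. The calculation gives a barrier that comes to 13.3 kcal/mol. The blind guess of 12.0 kcal/mol for the barrier came out 1.3 kcal/mol too low. One starting conformer stands behind the barrier.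

For the whole step I note an energy of reaction of -31.3 kcal/mol between the isolated, relaxed molecules of the two sides.

I move to the bonds and fix the terms. Charges and Wiberg bond orders were computed with GFN2-xTB.

I look at the product before the saddle point. Its new bonds show C2-C1 of length 1.57 Å at the product end of the path and a C4-C9 distance of 1.55 Å at the product end of the path.

Next, the two new bonds in the saddle-point picture. The transition state has C2-C1 with a bond order of 0.30 at the saddle point and C4-C9 with a bond order of 0.33. Among the bonds drawn double on the left, I read C4-C2 with a bond order of 1.42, C1-C6 with a bond order of 1.47 and C7-C9 with a bond order of 1.46. The diene's drawn single bond shows C6-C7 with a bond order of 1.40.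

Now the distances, one bond at a time. The optimised structure has a C2-C1 separation of 2.24 Å at the saddle. The guess of 2.15 Å for C2-C1 ended up 0.09 Å too short.

I go to the other new bond. Here I read a C4-C9 distance of 2.17 Å at the transition state. The forecast of 2.38 Å for C4-C9 lay 0.21 Å too long. The guess that C2-C1 would be the shorter forming bond did not hold. The carbonyl group on the alkene lies away from the diene (exo), and the other approach is not told here.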